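`C[N-:6][N+:5]#[C:9]c1ccc(F)cc1.c1csc([C:2]#[CH:7])c1`

Five atoms make up the ring in which the bonds change: N6, N5 and C9 of `C[N-:6][N+:5]#[C:9]c1ccc(F)cc1`, with C2 and C7 of `c1csc([C:2]#[CH:7])c1`. One molecule has a methyl group on N6, which carries the negative formal charge; N5 carries the positive one and is triply bound to C9, and C9 bears the fluorophenyl group. In the other molecule C2 bears the thiophene ring and is triply bound to C7, the end of the chain that carries a hydrogen.

Which new bonds can close this ring? The three-atom chain offers two ends, N6 and C9, and the triple bond offers two ends, C2 and C7. Two pairings exist. The pairing drawn as `C[N-:6][N+:5]#[C:9]c1ccc(F)cc1.c1csc([C:2]#[CH:7])c1>>C[n:6]1[n:5][c:9](-c2ccc(F)cc2)[c:2](-c2cccs2)[cH:7]1` is the substituted carbon at carbon path: C9-C2 forms, N6-C7 forms, and the product is `Cn1cc(-c2cccs2)c(-c2ccc(F)cc2)n1`. The pairing drawn as `C[N-:6][N+:5]#[C:9]c1ccc(F)cc1.c1csc([C:2]#[CH:7])c1>>C[n:6]1[n:5][c:9](-c2ccc(F)cc2)[cH:7][c:2]1-c1cccs1` is the substituted carbon at nitrogen path: C9-C7 forms, N6-C2 forms, and the product is `C[n:6]1[n:5][c:9](-c2ccc(F)cc2)[cH:7][c:2]1-c1cccs1`. In each product the methyl group stands on N6 and the fluorophenyl group on C9. The two differ in the place of the thiophene ring: it stands on the carbon bonded to C9 in one, and on the carbon bonded to N6 in the other.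

How do the new bonds stand at the saddle point of each path? Two measures serve here, distance and bond order, and bond orders are Wiberg bond orders in the IAO basis, at B3LYP-D3(BJ)/def2-SVP. Take the substituted carbon at carbon path. Its optimised structure has 2.47 Å for C9-C2 and 2.25 Å for N6-C7 at the transition state of the substituted carbon at carbon path. In bond order, C9-C2 stands at 14% of its change in bond order, and N6-C7 stands at 18% of its change in bond order.

The same question goes to the substituted carbon at nitrogen path, where the partners of each end are exchanged. Its optimised structure has 2.32 Å for C9-C7 and 2.54 Å for N6-C2 at the transition state of the substituted carbon at nitrogen path. In bond order, C9-C7 stands at 17% of its change in bond order, and N6-C2 stands at 12% of its change in bond order.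

With both saddle points drawn, what barrier does each path have? Energies enter the account at this point. Energies are given in electronic energy at ωB97M-V/def2-TZVP//B3LYP-D3(BJ)/def2-SVP in the gas phase, unless something else is named, and a barrier is counted from the separated molecules. Across the fork, going from the substituted carbon at nitrogen path to the substituted carbon at carbon path lowers the barrier in electronic energy above the separated molecules at ωB97M-V/def2-TZVP//B3LYP-D3(BJ)/def2-SVP in the gas phase by 1.2 kcal/mol, from 6.7 kcal/mol to 5.5 kcal/mol.

Which path does the calculation name, then? The levels tried name the same path only in part, and the level belongs beside the verdict. At ωB97M-V/def2-TZVP, the substituted carbon at carbon path is favoured over the substituted carbon at nitrogen path, of the paths computed.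

Where do the saddle points lie on their paths? Both stand between the same starting pair and a product ring, and the calculation places them in this way: the transition state is early in both paths.

What of the two products, which carry the same groups on different ring carbons? For these, the reaction energy in electronic energy between the separate, relaxed molecules of the two sides at ωB97M-V/def2-TZVP//B3LYP-D3(BJ)/def2-SVP in the gas phase on the substituted carbon at nitrogen path, -114.2 kcal/mol, and that on the substituted carbon at carbon path, -113.6 kcal/mol, are about the same.

One question remains open: how do the barriers compare at the level of the optimised structures? Here the calculation sets the two paths side by side once again. The barrier in electronic energy above the separated molecules at B3LYP-D3(BJ)/def2-SVP in the gas phase on the substituted carbon at nitrogen path, 2.3 kcal/mol, and that on the substituted carbon at carbon path, 1.6 kcal/mol, are about the same.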